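Look at what sits on the reacting atoms before you think about anything else. Here is the azide, `O=[N+]([O-])c1ccc([N:6]=[N+:8]=[N-:5])cc1`: N6 carries the aryl ring, with a nitro group on the ring opposite it, N8 stands in the middle of the chain, and N5 is the bare terminal nitrogen. Here is its partner, `C[Se][CH:9]=[CH2:1]`: C9 carries the methylseleno group and C1 is a plain methylene end.

What can these two molecules do with each other? Two new bonds must form, and the three nitrogens and the two alkene carbons close into a ring of five atoms. How many ways are there to line them up? There are two, and each has its name.

The substituted carbon at substituted nitrogen path is drawn as `O=[N+]([O-])c1ccc([N:6]=[N+:8]=[N-:5])cc1.C[Se][CH:9]=[CH2:1]>>C[Se][C@@H:9]1[N:6](c2ccc([N+](=O)[O-])cc2)[N:8]=[N:5][CH2:1]1`. On this path N6-C9 forms and N5-C1 forms.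

The substituted carbon at terminal nitrogen path is drawn as `O=[N+]([O-])c1ccc([N:6]=[N+:8]=[N-:5])cc1.C[Se][CH:9]=[CH2:1]>>C[Se][C@H:9]1[N:5]=[N:8][N:6](c2ccc([N+](=O)[O-])cc2)[CH2:1]1`. Here the partners are reversed: N6-C1 forms and N5-C9 forms.

On either path the C1-C9 double bond drops to a single bond, and N6-N8 drops to a single bond as well. You have the same atoms and the same kinds of bond, and only the pairing differs.

What might someone expect from the drawings alone? The forecaster reasoned that the nitrophenyl group would make the azide the electron-poor partner. It reasoned that the methylseleno group would make the alkene the electron-rich partner. The forecaster expected that the filled orbital of the alkene would have its largest coefficient on C1. It thought that the empty orbital of the azide would have its largest coefficient on N5. The forecaster argued that N5 and C1 should pair up, with C9 going to N6. The forecaster expected that the substituted carbon at substituted nitrogen path would have the lower barrier. The forecaster reasoned that the other pairing would be a mismatch of coefficients. It also guessed the size of the gap between the two barriers.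

Unless something else is named, barriers are counted from the separated molecules and given in electronic energy, in the gas phase, at ωB97M-V/def2-TZVP//B3LYP-D3(BJ)/def2-SVP. On the order of the two paths: the blind forecast that the substituted carbon at substituted nitrogen path would have the lower barrier holds: the barrier in electronic energy above the separated molecules at ωB97M-V/def2-TZVP//B3LYP-D3(BJ)/def2-SVP in the gas phase on the substituted carbon at substituted nitrogen path, 19.0 kcal/mol, is lower than that on the substituted carbon at terminal nitrogen path, 20.7 kcal/mol. The blind forecast of 3.0 kcal/mol for the gap by which the substituted carbon at substituted nitrogen path would lie below the other, both barriers taken in electronic energy above the separated molecules at ωB97M-V/def2-TZVP//B3LYP-D3(BJ)/def2-SVP in the gas phase, came out 1.3 kcal/mol too large, which counts as a hit.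

What do the two transition states look like? Charges are IAO charges and bond orders are Wiberg bond orders in the IAO basis, at B3LYP-D3(BJ)/def2-SVP. Both saddle points hold the reacting atoms in a ring of five atoms. Take the substituted carbon at substituted nitrogen path, whose saddle point shows lengths of 2.29 Å for N6-C9 and 2.03 Å for N5-C1 at the transition state of the substituted carbon at substituted nitrogen path. At the transition state of the substituted carbon at substituted nitrogen path, N6-C9 is less advanced than N5-C1. Now turn to the partner path, where you find lengths of 2.13 Å for N6-C1 and 2.16 Å for N5-C9 at the transition state of the substituted carbon at terminal nitrogen path. And where do these saddle points stand along the way from reactants to products? The transition state is early in both paths.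

What do the two products come to? The reaction energy in electronic energy between the separate, relaxed molecules of the two sides at ωB97M-V/def2-TZVP//B3LYP-D3(BJ)/def2-SVP in the gas phase on the substituted carbon at terminal nitrogen path, -31.2 kcal/mol, is higher than that on the substituted carbon at substituted nitrogen path, -32.6 kcal/mol.

Now put the two barriers side by side: the barrier in electronic energy above the separated molecules at ωB97M-V/def2-TZVP//B3LYP-D3(BJ)/def2-SVP in the gas phase of the substituted carbon at substituted nitrogen path lies 1.7 kcal/mol below that of the substituted carbon at terminal nitrogen path. The substituted carbon at substituted nitrogen path is favoured over the substituted carbon at terminal nitrogen path, of the paths computed. Here is a second pair of barriers for you to set beside that gap: the barrier in electronic energy above the separated molecules at B3LYP-D3(BJ)/def2-SVP in the gas phase on the substituted carbon at substituted nitrogen path, 11.5 kcal/mol, is lower than that on the substituted carbon at terminal nitrogen path, 14.3 kcal/mol.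

Where do the two transition states differ in charge? Begin at the terminal nitrogen, where the charge on N5 at the transition state of the substituted carbon at terminal nitrogen path, -0.15 e, and that at the transition state of the substituted carbon at substituted nitrogen path, -0.14 e, are about the same. Next, the alkene carbons. On the substituted carbon at substituted nitrogen path you read -0.24 e on C9 at the transition state of the substituted carbon at substituted nitrogen path and -0.28 e on C1. The substituted carbon at terminal nitrogen path has -0.27 e on C9 at the transition state of the substituted carbon at terminal nitrogen path and -0.24 e on C1. That leaves the nitrogen bearing the aryl ring, and there the charge on N6 at the transition state of the substituted carbon at terminal nitrogen path, -0.16 e, is more positive than that at the transition state of the substituted carbon at substituted nitrogen path, -0.21 e.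

Does the charge on N6 at the transition state go along with the barrier?

In this pair the lower barrier in electronic energy above the separated molecules at ωB97M-V/def2-TZVP//B3LYP-D3(BJ)/def2-SVP in the gas phase goes with the more negative charge on N6 at the transition state.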